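`COC(=O)[C:9]1=[CH:1]CCC[C@H:4]1[N:7]=[N+:2]=[N-:3]`

I look at the groups first. C4 bears the azide group through N7, and its neighbour C9 bears the ester group. C9 is double-bonded to C1, and C1 carries one hydrogen. The ring holds six carbon atoms.

Now I write the whole step as drawn: `COC(=O)[C:9]1=[CH:1]CCC[C@H:4]1[N:7]=[N+:2]=[N-:3]>>COC(=O)[C:9]1=[CH:4]CCC[C@@H:1]1[N:3]=[N+:2]=[N-:7]`.

I compare the two sides. The azide group leaves C4 and appears on C1, attached through its other end, N3. N7-C4 breaks. N3-C1 forms. C4-C9 rises to a double bond, and C9-C1 drops to a single bond. The ester group stays on C9, and the ring stays intact.

The step drawn here, read from left to right, is a [3,3]-sigmatropic shift of an allylic azide (Winstein rearrangement).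

The two sides of this step are mirror images of one molecule, which a drawing without stereo marks does not show: the step is degenerate.

I put my questions down now. From which zero does a barrier start here? How high is the saddle point above it? What becomes of that height at other levels on the same geometries? What does a continuum medium do to it? And where does the step end?

I need a convention for the count. Barriers are counted from the reactant at its lowest located minimum; unless something else is named they are given in electronic energy, in the gas phase, at ωB97M-V/def2-TZVP//B3LYP-D3(BJ)/def2-SVP.

The saddle point carries a 26.8 kcal/mol barrier in electronic energy above the reactant at its lowest located minimum at ωB97M-V/def2-TZVP//B3LYP-D3(BJ)/def2-SVP in the gas phase.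

Now I take up the zero. The path ends on the reactant side in a minimum of its own, and that is a starting point too. From there I have a 26.4 kcal/mol barrier in electronic energy above the minimum at the reactant end of the path at ωB97M-V/def2-TZVP//B3LYP-D3(BJ)/def2-SVP in the gas phase.

Next comes the level. I keep the structures and change nothing but the method of the energy.

On the geometries optimised at B3LYP-D3(BJ)/def2-SVP, the saddle point's and those of the minima on both sides, the barrier in electronic energy above the reactant at its lowest located minimum in the gas phase comes to 25.3 kcal/mol at B3LYP-D3(BJ)/def2-SVP, 28.4 kcal/mol at PBE0-D3(BJ)/def2-SVP, 28.6 kcal/mol at ωB97X-D/6-311+G(d,p) and 26.8 kcal/mol at ωB97M-V/def2-TZVP.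

I then hold two of these against the level of the geometry itself.

In electronic energy in the gas phase, the change from B3LYP-D3(BJ)/def2-SVP to PBE0-D3(BJ)/def2-SVP//B3LYP-D3(BJ)/def2-SVP raises the barrier, counted from the reactant at its lowest located minimum, by 3.1 kcal/mol.

For the second comparison, in electronic energy in the gas phase, the change from B3LYP-D3(BJ)/def2-SVP to ωB97X-D/6-311+G(d,p)//B3LYP-D3(BJ)/def2-SVP raises the barrier, counted from the reactant at its lowest located minimum, by 3.3 kcal/mol.

Now I turn to the medium. I take one solvent at a time, with two continuum models each.

Going from the gas phase to a conductor-like polarizable continuum model of acetonitrile at B3LYP-D3(BJ)/def2-SVP, in electronic energy, lowers the barrier, counted from the reactant at its lowest located minimum, by 2.2 kcal/mol.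

With the second model, going from the gas phase to the SMD (solvation model based on density) continuum model of acetonitrile at B3LYP-D3(BJ)/def2-SVP, in electronic energy, lowers the barrier, counted from the reactant at its lowest located minimum, by 2.5 kcal/mol.

I move on to the other solvent.

Going from the gas phase to a conductor-like polarizable continuum model of toluene at B3LYP-D3(BJ)/def2-SVP, in electronic energy, lowers the barrier, counted from the reactant at its lowest located minimum, by 1.2 kcal/mol.

With its second model, going from the gas phase to the SMD (solvation model based on density) continuum model of toluene at B3LYP-D3(BJ)/def2-SVP, in electronic energy, lowers the barrier, counted from the reactant at its lowest located minimum, by 1.1 kcal/mol.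

That leaves the end of the step.

The step has a -0.1 kcal/mol reaction energy in electronic energy between the minima at the two ends of the path at B3LYP-D3(BJ)/def2-SVP in the gas phase.

It also has a -0.1 kcal/mol reaction energy in electronic energy between the minima at the two ends of the path at ωB97M-V/def2-TZVP//B3LYP-D3(BJ)/def2-SVP in the gas phase.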